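`N#Cc1ccc([N:1]=[N+:5]=[N-:8])cc1.C[C:6](C=O)=[CH2:3]`

N1-C3 and N8-C6 have to form, and I read both off the drawn reaction: `N#Cc1ccc([N:1]=[N+:5]=[N-:8])cc1.C[C:6](C=O)=[CH2:3]>>C[C@:6]1(C=O)[N:8]=[N:5][N:1](c2ccc(C#N)cc2)[CH2:3]1`. No bond breaks outright. C3-C6 drops to a single bond. N1-N5 drops to a single bond. The step drawn here, read from left to right, is a 1,3-dipolar cycloaddition of an azide to an alkene.

I take the partners one at a time. The azide is `N#Cc1ccc([N:1]=[N+:5]=[N-:8])cc1`. N1 carries the aromatic ring, and that ring bears a cyano group opposite N1. N5 is the central nitrogen, with the formal plus charge. N8 is the terminal nitrogen, with the formal minus charge. The alkene is `C[C:6](C=O)=[CH2:3]`. C3 is a methylene end. C6 carries a methyl group and an aldehyde group. I commit to the connections now: N1 goes to C3, and N8 goes to C6. The product is `C[C@:6]1(C=O)[N:8]=[N:5][N:1](c2ccc(C#N)cc2)[CH2:3]1`. Its ring holds five atoms: N1, N5, N8, C6 and C3. N5 and N8 stay joined in that ring, and the formal charges are gone. C6 keeps its methyl and aldehyde groups and is now a stereocentre.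

The transition state in the calculation is s-cis: the non-reacting carbonyl group on C6 has its oxygen on the same side of its bond to C6 as the double bond C3-C6.

Now I need energies and bond orders. Here the level is B3LYP-D3(BJ)/def2-SVP in the gas phase, energies are told in electronic energy and a barrier is measured from the complex of the two partners, save where something else is named. The bond orders are of Wiberg's kind, in the IAO basis and the charges are IAO charges.

I watch N1 and C3, then N8 and C6. At 26% of the stretch of the path in which the bonds change, the electronic energy at B3LYP-D3(BJ)/def2-SVP in the gas phase is 16.0 kcal/mol above the complex of the two partners, with N1-C3 at 2.26 Å (bond order 0.18), N8-C6 at 2.46 Å (0.13).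

Where does the transition state lie? 43% of the stretch of the path in which the bonds change lies before the transition state.

How high is it? The calculation gives a barrier of 18.4 kcal/mol at B3LYP-D3(BJ)/def2-SVP in the gas phase, in electronic energy, above the complex of the two partners. Right beside it stands a barrier of 22.4 kcal/mol at ωB97M-V/def2-TZVP//B3LYP-D3(BJ)/def2-SVP in the gas phase, in electronic energy, above the complex of the two partners.

How far have the bond changes come there? Judged by how far the bond changes have come at the transition state, 34% on average (under 40% early, over 60% late), the transition state is early; the per cent of the stretch says where it lies on the way, which is another measure. The path runs in one stage.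

Now I return to N1-C3 and N8-C6. At 99% of the stretch of the path in which the bonds change, the electronic energy at B3LYP-D3(BJ)/def2-SVP in the gas phase is 13.3 kcal/mol below the complex of the two partners, with N1-C3 at 1.52 Å (bond order 0.93), N8-C6 at 1.60 Å (0.88). At 99% of that stretch the path is not yet at its end: the energy there lies 6.9 kcal/mol above the minimum at the product end of the path. In the calculation the step has a -20.2 kcal/mol reaction energy at B3LYP-D3(BJ)/def2-SVP in the gas phase, in electronic energy, between the minima at the two ends of the path.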